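In `COC(=O)[C:6](C#N)=[N+:9]=[N-:3].C[C:2](C#N)=[CH2:7]>>COC(=O)[C@@:6]1(C#N)[N:9]=[N:3][C@@:2](C)(C#N)[CH2:7]1` two bonds form, C6-C7 and N3-C2, and C6-N9 and C7-C2 each drop to a single bond. No bond breaks outright. As drawn, from left to right, this step is a 1,3-dipolar cycloaddition of a diazo compound to an alkene.

The diazo compound is `COC(=O)[C:6](C#N)=[N+:9]=[N-:3]`. Its carbon, C6, carries a methyl ester group and a cyano group and is double-bonded to N9. N9 is the central nitrogen, drawn with a formal positive charge, and it is double-bonded in turn to the terminal nitrogen N3, drawn with a formal negative charge. The alkene is `[CH2:7]=[C:2](C)C#N`, with its double bond between C2 and C7. C2 is the substituted end and carries a methyl group and a cyano group. C7 is the methylene end, with its two hydrogens. Each partner therefore brings a cyano group to one of the carbons that takes a new bond.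

The labels fix how the partners join: C6 goes to the methylene end C7, and the terminal nitrogen N3 goes to the substituted carbon C2. The opposite pairing, C6 to C2 and N3 to C7, is a different product and is not the one drawn here. N9 takes no new bond, and N9-N3 is drawn as a double bond on both sides of the arrow.

The product, `COC(=O)[C@:6]1(C#N)[CH2:7][C@:2](C)(C#N)[N:3]=[N:9]1`, is a five-membered ring with no formal charges. C6 now bears its ester and cyano groups beside ring bonds to N9 and C7, and C2 bears its methyl and cyano groups beside ring bonds to N3 and C7. Both carbons are drawn as stereocentres.

The geometries come from B3LYP-D3(BJ)/def2-SVP; the barriers, electronic energies in the gas phase, count from the separated molecules. -9.8 kcal/mol: by so much this step's barrier moves from B3LYP/def2-SVP, 25.4 kcal/mol, to B3LYP-D3(BJ)/def2-SVP, 15.6 kcal/mol. In its class, 633 steps computed alike, the same change comes to -8.4 kcal/mol in the median and to between -10.2 kcal/mol and -6.8 kcal/mol in eight of ten: this step lies inside that span. In eight of ten or more of these steps the class's median, added to the barrier at B3LYP/def2-SVP, gave the barrier at B3LYP-D3(BJ)/def2-SVP to within 1.8 kcal/mol: on a next step of the class computed alike allow for that much. For this step the sum is 17.0 kcal/mol and the barrier at B3LYP-D3(BJ)/def2-SVP 15.6 kcal/mol: 1.4 kcal/mol apart, within the allowance.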